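How far does the barrier of this azide and alkyne step differ from one level of theory to another?

Let us start with the groups around the reacting atoms in the drawn reaction, `C[Si](C)(C)[N:4]=[N+:9]=[N-:1].Fc1c(F)c(F)c([C:7]#[CH:8])c(F)c1F>>C[Si](C)(C)[n:4]1[n:9][n:1][c:7](-c2c(F)c(F)c(F)c(F)c2F)[cH:8]1`. The trimethylsilyl group sits on N4, and N4 is joined to N9, which is joined to the terminal N1. N9 carries no group. On the alkyne, C7 carries the pentafluorophenyl ring and C8 carries a hydrogen atom. Two bonds form, N4-C8 and N1-C7. The product has a ring of five atoms, N4, N9, N1, C7 and C8, with the trimethylsilyl group still on N4 and the pentafluorophenyl ring still on C7.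

As drawn, from left to right, this step is a 1,3-dipolar cycloaddition of an azide to an alkyne.

The saddle point, with the reacting atoms in a ring of five atoms, and the minima on both sides were optimised at B3LYP-D3(BJ)/def2-SVP. Every other level here is a single point on those structures. Two questions are open. In which direction, and by how much, does each of those levels shift the barrier? And how high is the barrier at each one?

Unless something else is named, barriers are counted from the separated molecules and given in electronic energy, in the gas phase, at B3LYP-D3(BJ)/def2-SVP.

Take M06-2X/6-311+G(d,p) as the first single point, a level with its own functional and its own basis set. Here the calculation finds that going from B3LYP-D3(BJ)/def2-SVP to M06-2X/6-311+G(d,p)//B3LYP-D3(BJ)/def2-SVP, in electronic energy in the gas phase, raises the barrier, counted from the separated molecules, by 4.2 kcal/mol. The second single point uses PBE0-D3(BJ)/def2-SVP, which keeps the basis set of the optimisation and changes the functional. In the computed energies, going from B3LYP-D3(BJ)/def2-SVP to PBE0-D3(BJ)/def2-SVP//B3LYP-D3(BJ)/def2-SVP, in electronic energy in the gas phase, moves the barrier, counted from the separated molecules, by 0.4 kcal/mol: the two values count as about the same.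

What heights belong to these shifts, level by level? In the calculation, keeping the structures of the saddle point and of the minima on both sides as B3LYP-D3(BJ)/def2-SVP gave them, the barrier in electronic energy above the separated molecules in the gas phase is 15.8 kcal/mol at B3LYP-D3(BJ)/def2-SVP, 20.0 kcal/mol at M06-2X/6-311+G(d,p) and 15.4 kcal/mol at PBE0-D3(BJ)/def2-SVP.

The other end of the path is the product. How much energy separates the two sides at each level? For the level that delivered the structures, the calculation has a reaction energy of -68.1 kcal/mol between the separate, relaxed molecules of the two sides, in electronic energy at B3LYP-D3(BJ)/def2-SVP in the gas phase. The first single point yields a reaction energy of -68.9 kcal/mol between the separate, relaxed molecules of the two sides, in electronic energy at M06-2X/6-311+G(d,p)//B3LYP-D3(BJ)/def2-SVP in the gas phase. The second single point comes to a reaction energy of -76.9 kcal/mol between the separate, relaxed molecules of the two sides, in electronic energy at PBE0-D3(BJ)/def2-SVP//B3LYP-D3(BJ)/def2-SVP in the gas phase.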